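The bonds to make in `C=C[C:1]#[N+:4][O-:7].C[C:8](C)=[N:3]C1CC1>>C=C[C:1]1=[N:4][O:7][C:8](C)(C)[N:3]1C1CC1` are C1-N3 and O7-C8. As drawn, no bond breaks outright, C1-N4 drops from a triple to a double bond, and N3-C8 drops to a single bond. The new ring runs through C1, N4, O7, C8 and N3, five atoms in all. The partner `C[C:8](C)=[N:3]C1CC1` stays the same throughout, with its cyclopropyl group on N3 and two methyl groups on C8. What changes is the group on C1: the vinyl group of `C=CC#[N+][O-]` gives way to the cyano group of `N#CC#[N+][O-]`. That group sits directly on an atom that gains a bond, and it stands outside the new ring.

Three things are open for a chemist planning this pair. What does the swap do to the barrier? Which of the two new bonds has come further at the transition state? How do the charges on the reacting atoms compare between the two members?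

For the energies, here the level is ωB97M-V/def2-TZVP//B3LYP-D3(BJ)/def2-SVP in the gas phase, energies are told in electronic energy and a barrier is measured from the separated molecules, save where something else is named. In the calculation, going from the vinyl member to the cyano member lowers the barrier in electronic energy above the separated molecules at ωB97M-V/def2-TZVP//B3LYP-D3(BJ)/def2-SVP in the gas phase by 1.4 kcal/mol, from 9.0 kcal/mol to 7.6 kcal/mol. Beside those figures, the barrier in electronic energy above the separated molecules at B3LYP-D3(BJ)/def2-SVP in the gas phase for the vinyl member, 5.2 kcal/mol, and that for the cyano member, 5.1 kcal/mol, are about the same.

For the bonds and atoms at the transition state, by bond order is meant the Wiberg bond order in the IAO basis, by charge the IAO charge, at B3LYP-D3(BJ)/def2-SVP. The varied group stands on C1. The bond to look at next is C1-N3, set against O7-C8. In the optimised structures, at the transition state of the vinyl member, C1-N3 is further along than O7-C8, and at the transition state of the cyano member, C1-N3 is further along than O7-C8. Side by side, the two members are about the same in the share of its change in bond order that C1-N3 has made, the share of its change in bond order that O7-C8 has made and the charge on C8, all at the transition state. As for the place on the path, the transition state is early in both members. The step ends in `C=CC1=NOC(C)(C)N1C1CC1` and `CC1(C)ON=C(C#N)N1C1CC1`, and for these two rings the reaction energy in electronic energy between the separate, relaxed molecules of the two sides at ωB97M-V/def2-TZVP//B3LYP-D3(BJ)/def2-SVP in the gas phase for the vinyl member, -45.9 kcal/mol, is higher than that for the cyano member, -49.6 kcal/mol.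

Now the charges on the reacting atoms. At C1, the atom that carries the group, the charge on C1 at the transition state of the cyano member, 0.02 e, is more negative than that at the transition state of the vinyl member, 0.08 e. At N3, the other end of that new bond, the charge on N3 at the transition state of the cyano member, -0.21 e, is more positive than that at the transition state of the vinyl member, -0.24 e. Then comes the oxygen that has to reach C8: the charge on O7 at the transition state of the vinyl member, -0.41 e, is more negative than that at the transition state of the cyano member, -0.37 e. Does the charge on O7 go along with the barrier in this pair?

In this pair the lower barrier in electronic energy above the separated molecules at ωB97M-V/def2-TZVP//B3LYP-D3(BJ)/def2-SVP in the gas phase goes with the less negative charge on O7 at the transition state.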